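Start with what the drawing itself can vouch for: `COC(=O)C[C:3]#[C:8][CH2:9][O:7][S:6]C(C)(C)C>>COC(=O)C[C:3](=[C:8]=[CH2:9])[S@@:6](C(C)(C)C)=[O:7]`. C3 bears a methylene joined to the ester group. C8 is the other alkyne carbon, and it links C3 to the methylene C9. C9 carries O7, O7 carries S6, and S6 carries the tert-butyl group. What must change? C3-S6 forms and C9-O7 breaks. C8-C9 rises to a double bond, O7-S6 rises to a double bond, and C3-C8 drops to a double bond. The reacting atoms form a ring of five atoms at the transition state. The step drawn here, read from left to right, is a [2,3]-sigmatropic rearrangement of a propargylic sulfenate to an allenyl sulfoxide.

What can be said ahead of any calculation? The forecaster reasoned that no charged intermediate should appear on the way. It reasoned that a weak carbon-oxygen bond would break while the new carbon-sulfur bond formed in the same motion. From these two points the forecaster inferred its barrier. The forecaster thought a sulfenate going over to a sulfoxide should be a strongly favourable trade. It reasoned that a strong sulfur-oxygen double bond would replace a weak sulfur-oxygen single bond. It expected the change from internal alkyne to terminal allene to cost some stability. The forecaster concluded that sulfoxide formation should outweigh that cost and give a clearly downhill reaction.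

A value means something once its terms are named: unless the sentence names something else, read every energy as electronic energy at ωB97M-V/def2-TZVP on geometries from B3LYP-D3(BJ)/def2-SVP in the gas phase and every barrier as measured from the reactant at its lowest located minimum. How high, then, is the saddle point? The calculation gives a 21.4 kcal/mol barrier above the reactant at its lowest located minimum, in electronic energy at ωB97M-V/def2-TZVP//B3LYP-D3(BJ)/def2-SVP in the gas phase. The blind forecast of 21.0 kcal/mol for the barrier in electronic energy above the reactant at its lowest located minimum at ωB97M-V/def2-TZVP//B3LYP-D3(BJ)/def2-SVP in the gas phase turned out 0.4 kcal/mol too low, which counts as a hit.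

Does that figure depend on what is counted as energy? With zero-point energy included, the path shows a 20.1 kcal/mol barrier above the reactant at its lowest located minimum, in electronic energy with zero-point energy at ωB97M-V/def2-TZVP//B3LYP-D3(BJ)/def2-SVP in the gas phase. A separate comparison says that at B3LYP-D3(BJ)/def2-SVP in the gas phase, electronic energy with zero-point energy in place of electronic energy lowers the barrier, counted from the reactant at its lowest located minimum, by 1.3 kcal/mol. What of the thermal terms? Enthalpy yields a 19.7 kcal/mol barrier above the reactant at its lowest located minimum, in enthalpy at ωB97M-V/def2-TZVP//B3LYP-D3(BJ)/def2-SVP in the gas phase. The matching comparison states that at B3LYP-D3(BJ)/def2-SVP in the gas phase, enthalpy in place of electronic energy lowers the barrier, counted from the reactant at its lowest located minimum, by 1.7 kcal/mol. And the full free energy? The harmonic treatment yields a 21.0 kcal/mol barrier above the reactant at its lowest located minimum, in free energy (harmonic, 1 atm) at ωB97M-V/def2-TZVP//B3LYP-D3(BJ)/def2-SVP in the gas phase. At B3LYP-D3(BJ)/def2-SVP in the gas phase, free energy (harmonic, 1 atm) in place of electronic energy moves the barrier, counted from the reactant at its lowest located minimum, by 0.4 kcal/mol: the two values count as about the same. How much rests on the low modes? Their separate treatment brings a 20.6 kcal/mol barrier above the reactant at its lowest located minimum, in free energy (low modes after Grimme, 1 atm) at ωB97M-V/def2-TZVP//B3LYP-D3(BJ)/def2-SVP in the gas phase. At B3LYP-D3(BJ)/def2-SVP in the gas phase, free energy (low modes after Grimme, 1 atm) in place of electronic energy moves the barrier, counted from the reactant at its lowest located minimum, by 0.8 kcal/mol: the two values count as about the same.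

One choice remains open. A free energy of dissolved species is quoted at a fixed reference concentration, and that reference is its standard state. The concentration reference gives a 21.0 kcal/mol barrier above the reactant at its lowest located minimum, in free energy (harmonic, 1 M) at ωB97M-V/def2-TZVP//B3LYP-D3(BJ)/def2-SVP in the gas phase. With the low modes treated separately, the figure is a 20.6 kcal/mol barrier above the reactant at its lowest located minimum, in free energy (low modes after Grimme, 1 M) at ωB97M-V/def2-TZVP//B3LYP-D3(BJ)/def2-SVP in the gas phase.

Where does the step lead? The geometry optimisation gives a reaction energy of 3.1 kcal/mol between the minima at the two ends of the path, in electronic energy at B3LYP-D3(BJ)/def2-SVP in the gas phase. The step has a reaction energy of -3.8 kcal/mol between the minima at the two ends of the path, in electronic energy at ωB97M-V/def2-TZVP//B3LYP-D3(BJ)/def2-SVP in the gas phase. It also has a reaction energy of -5.2 kcal/mol between the reactant and the product, each at its lowest located minimum, in electronic energy at ωB97M-V/def2-TZVP//B3LYP-D3(BJ)/def2-SVP in the gas phase. The blind forecast of -15.0 kcal/mol for the reaction energy in electronic energy between the reactant and the product, each at its lowest located minimum at ωB97M-V/def2-TZVP//B3LYP-D3(BJ)/def2-SVP in the gas phase turned out 9.8 kcal/mol too low.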